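`Fc1cc(F)cc([S@:4]([CH2:7][CH:8]=[CH2:1])=[O:6])c1`

Look at the bonds that have to be made and broken, C1-O6 and C7-S4, in this reaction: `Fc1cc(F)cc([S@:4]([CH2:7][CH:8]=[CH2:1])=[O:6])c1>>Fc1cc(F)cc([S:4][O:6][CH2:1][CH:8]=[CH2:7])c1`. As drawn, from left to right, this step is a [2,3]-sigmatropic rearrangement of an allylic sulfoxide or selenoxide (the Mislow-Evans type).

What is the reactant? You have a sulfur atom, S4, carrying three groups: the oxygen O6, an allyl chain attached through C7, and an aromatic ring. That ring is a phenyl ring of six carbons with two fluorine atoms, both meta to the sulfur. Now follow the chain outward. C7 is a methylene bound to S4, C8 is a methine, and C1 is the terminal methylene, joined to C8 by the double bond. The drawing also gives S4 a defined configuration.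

Which atoms carry the change? Start at O6 and walk through S4, C7 and C8 to C1: you pass five atoms in a row, and the two ends of that row are the atoms that become bonded. C1-O6 forms. C7-S4 breaks. Along the chain, C1-C8 drops to a single bond and C8-C7 rises to a double bond; at sulfur, S4-O6 drops to a single bond.

And the aromatic ring? It stays on S4, its fluorine atoms stay in place, and none of its bonds changes. O6 stays on S4 as well.

What is new in the product? The allyl chain now hangs on oxygen, through C1, the carbon that was terminal in the reactant. C7 has become the terminal methylene, and S4 bears just the aromatic ring and O6, with no configuration marked. Both barriers are electronic energies in the gas phase, counted from the reactant at its lowest located minimum, on geometries from B3LYP-D3(BJ)/def2-SVP. +12.3 kcal/mol: by so much this step's barrier moves from B3LYP-D3(BJ)/def2-SVP, 12.0 kcal/mol, to ωB97M-V/def2-TZVP, 24.3 kcal/mol. That move has a median of +12.1 kcal/mol in its class (99 steps computed alike) and runs from +7.3 kcal/mol to +13.6 kcal/mol in eight of ten: this step lies inside that span. For a next step of this class computed alike: add the class's median to the barrier at B3LYP-D3(BJ)/def2-SVP and allow for 4.8 kcal/mol: in eight of ten or more of these steps the sum lay that near the barrier at ωB97M-V/def2-TZVP. This step's own sum, 24.1 kcal/mol, misses its barrier at ωB97M-V/def2-TZVP by 0.2 kcal/mol: within the allowance; without the median added the miss is 12.3 kcal/mol; this step is one of the 99 steps counted.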